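`COC(=O)[N-:1][N+:4](C)=[CH2:5].CO[CH:6]=[CH2:3]`

Student: What does swapping the methyl group on C6 for a methoxy group do to this ring closure?

Tutor: Let us begin with the drawings. The partner `[CH2:5]=[N+:4](C)[N-:1]C(=O)OC` carries an ester group on N1, a methyl group on N4 and a methylene end at C5. The other partner is `[CH2:3]=[CH:6]OC` in the methoxy member and `[CH2:3]=[CH:6]C` in the methyl member. Each has a double bond between C6 and C3, with the varied group on C6 and no group on C3. C5-C6 and N1-C3 are the two bonds that form, while C5-N4 drops to a single bond and C6-C3 drops to a single bond. The product `COC(=O)[N:1]1[CH2:3][C@H:6](OC)[CH2:5][N:4]1C` is a five-membered ring. The change sits directly on a reacting atom: C6 is an atom that gains a bond.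

Two questions are open now. How high is the barrier in each member? And what do the two transition states look like, bond by bond?

Take the barrier to begin with. The level is ωB97M-V/def2-TZVP//B3LYP-D3(BJ)/def2-SVP in the gas phase and the energies are given in electronic energy, unless something else is named; a barrier is counted from the separated molecules. From the methyl member to the methoxy member the barrier in electronic energy above the separated molecules at ωB97M-V/def2-TZVP//B3LYP-D3(BJ)/def2-SVP in the gas phase goes up by 3.5 kcal/mol, from 8.6 kcal/mol to 12.1 kcal/mol.

Now the transition states. The varied group stands on C6. The next bond to ask about is C5-C6, the new bond at that atom. One convention is needed here: by bond order is meant the Wiberg bond order in the IAO basis, at B3LYP-D3(BJ)/def2-SVP. How do the pair compare at this bond, and how far have the forming bonds come? The two members are about the same in the C5-C6 distance, the mean share of their change in bond order that the two forming bonds have made and the synchronicity, all at the transition state. The optimised structures have lengths of 2.26 Å for C5-C6 and 2.21 Å for N1-C3 at the transition state of the methoxy member, and lengths of 2.26 Å for C5-C6 and 2.26 Å for N1-C3 at the transition state of the methyl member.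

Then comes N1-C3, the new bond at the carbon that has no group on it. N1-C3 at the transition state of the methoxy member, 2.21 Å, is shorter than that bond at the transition state of the methyl member, 2.26 Å.

How do the two new bonds stand against each other in the methoxy member? C5-C6 and N1-C3 are about equally far along at the transition state of the methoxy member.

Where along the path do these saddle points stand? In the calculation, the transition state is early in both members.

And where does the step end? The reaction energy in electronic energy between the separate, relaxed molecules of the two sides at ωB97M-V/def2-TZVP//B3LYP-D3(BJ)/def2-SVP in the gas phase for the methyl member, -51.6 kcal/mol, is lower than that for the methoxy member, -48.6 kcal/mol.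

Finally, the geometry's own level has its barriers too: the barrier in electronic energy above the separated molecules at B3LYP-D3(BJ)/def2-SVP in the gas phase for the methyl member, 3.0 kcal/mol, is lower than that for the methoxy member, 6.1 kcal/mol.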